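`CC[N+:1](=[CH2:8])[O-:9].Clc1ccc([C:5]#[CH:3])cc1`

An ethyl group sits on N1 of the nitrone `CC[N+:1](=[CH2:8])[O-:9]`, where N1 carries a formal positive charge and is doubly bonded to C8, a methylene carbon with two hydrogens and no further substituent. N1 is also singly bonded to O9, which carries a formal negative charge. The partner is the terminal alkyne `Clc1ccc([C:5]#[CH:3])cc1`: C3 bears one hydrogen, and C5 bears a phenyl ring with a chlorine atom para to the triple bond. Two bonds form in this step. C8-C3 forms between the methylene end of the nitrone and the terminal alkyne carbon, and O9-C5 forms between the oxygen end and the carbon that bears the aryl ring. C8-N1 drops to a single bond, and C3-C5 drops to a double bond. The product `CC[N:1]1[CH2:8][CH:3]=[C:5](c2ccc(Cl)cc2)[O:9]1` is neutral and contains a new ring of five atoms: N1, C8, C3, C5 and O9. In this ring C3 keeps one hydrogen and is now bonded to C8, while C5 bears O9 and the aryl ring.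
This reaction's class has a card (the numbers of one class's reactions, counted together), which rests on 55 reactions of our own computing; each is, as drawn, a 1,3-dipolar cycloaddition of a nitrone to an alkyne; they all pair a nitrone with a terminal alkyne; the card takes, of each reaction, the path that bonds the substituted carbon of the alkyne to the oxygen end of the dipole. The setting: electronic energy, ωB97M-V/def2-TZVP//B3LYP-D3(BJ)/def2-SVP, the gas phase; a barrier is measured from the separated molecules. On the card the middle eight tenths of the barriers run from 8.0 kcal/mol to 12.7 kcal/mol, around a median of 10.6 kcal/mol. For a member left out, the estimate by the others' median lies 1.5 kcal/mol from its calculated barrier on the mean; it comes within two kcal/mol for 67% of the members. Made without this reaction, the estimate is 10.5 kcal/mol. This reaction's barrier from the calculation itself is 12.6 kcal/mol. Among the card's barriers this one lies at the upper edge of the span that holds eight of ten, within 0.1 kcal/mol of that end. The estimate stands 2.1 kcal/mol too low, which is larger than the 1.5 kcal/mol that the card errs by on the mean. At the saddle point, eight of ten of the card's reactions show C8-C3 at 2.13 Å to 2.20 Å; estimate 2.16 Å, calculation 2.10 Å; eight of ten of the card's reactions show O9-C5 at 2.07 Å to 2.24 Å; estimate 2.16 Å, calculation 2.27 Å.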